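Step for these notes: `CC[N:7]=[N+:9]=[N-:2].C1COC(C[C:6]#[CH:3])O1>>CC[n:7]1[n:9][n:2][c:6](CC2OCCO2)[cH:3]1`.

To the forecaster the two molecules looked electronically unremarkable. The step drawn here, read from left to right, is a 1,3-dipolar cycloaddition of an azide to an alkyne. Partner A is `CC[N:7]=[N+:9]=[N-:2]`, which bears N2, N7 and N9, and partner B is `[CH:3]#[C:6]CC1OCCO1`, which bears C3 and C6.

Reading the drawing: N7 carries the ethyl group, N9 is the middle nitrogen and N2 is the far end of the azide. C3 is the terminal carbon of the triple bond and carries a hydrogen, while C6 carries the arm that ends in the ring acetal. Two bonds must form, N7-C3 and N2-C6, so the ring of the product closes.

The forecaster reasoned that the ethyl group would be a weak donor and would do little to polarize the azide. It reasoned that the alkyl arm on C6 would neither activate the triple bond nor conjugate with it. The acetal was thought to be too remote to matter. The frontier orbital gaps should be large in both directions. The alkyne would have to bend toward the product geometry, and the azide would have to give up its linear arrangement. From these points the forecaster inferred a figure for the barrier.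

Next came the two new bonds. The forecaster expected N7-C3 to be the more advanced of them at the transition state. It reasoned that C3 would be the more accessible end and that N7 would be the nucleophilic-type end. N2-C6 should lag a little at the substituted carbon. The forecaster judged that both distances would stay well above those of the final ring bonds. The forecaster pictured bending already underway in both fragments, and it concluded that the transition state would sit in the middle of the path. That structure should look neither like the reactants nor like the product.

Now the calculation. At the saddle point the reacting atoms form a ring of five atoms, and the optimised structure there has a single imaginary frequency of 416i cm-1. In that motion, N7-C3 makes up 43% of the stretching of the two forming bonds in the imaginary mode, and N2-C6 makes up 57% of the stretching of the two forming bonds in the imaginary mode.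

What about the distances? The optimised structure has N7-C3 at 2.18 Å at the transition state. The forecast of 2.15 Å for N7-C3 proved 0.03 Å too short, which counts as a hit. The other new bond stands at N2-C6 at 2.21 Å. The forecast of 2.25 Å for N2-C6 proved 0.04 Å too long, which counts as a hit. For scale, the other end of the path has N7-C3 at 1.36 Å at the product end of the path and N2-C6 at 1.36 Å.

Distances are one measure, and bond orders are the next. By bond order is meant the Wiberg bond order in the IAO basis, by charge the IAO charge, at B3LYP-D3(BJ)/def2-SVP. The saddle point carries a bond order of 0.28 for N7-C3 at the transition state and a bond order of 0.28 for N2-C6. The bonds of the azide and the alkyne stand at a bond order of 1.46 for N7-N9, a bond order of 2.12 for N9-N2 and a bond order of 2.55 for C3-C6. In terms of progress, N7-C3 has made 22% of its change in bond order, and N2-C6 has made 21% of its change in bond order. The two forming bonds have made 21% of their change in bond order on average. As to where the saddle point sits on the path, the blind forecast that the transition state would be central does not hold: the saddle point is early. The path has a single stage, and along the path N7-C3 and N2-C6 change together. On the charge of each molecule, the calculation has a net charge of 0.01 e on partner A at the transition state and a net charge of -0.01 e on partner B at the transition state.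

That leaves the energies. The setting, unless another is named: electronic energy, ωB97M-V/def2-TZVP//B3LYP-D3(BJ)/def2-SVP, the gas phase, with a barrier measured from the separated molecules. The drawn step carries a -76.7 kcal/mol reaction energy in electronic energy between the separate, relaxed molecules of the two sides at ωB97M-V/def2-TZVP//B3LYP-D3(BJ)/def2-SVP in the gas phase. The climb to the saddle point comes out as a 20.0 kcal/mol barrier in electronic energy above the separated molecules at ωB97M-V/def2-TZVP//B3LYP-D3(BJ)/def2-SVP in the gas phase. The blind forecast of 25.0 kcal/mol for the barrier in electronic energy above the separated molecules at ωB97M-V/def2-TZVP//B3LYP-D3(BJ)/def2-SVP in the gas phase proved 5.0 kcal/mol too high.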